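Bonds to make in `C[C:8]#[N+:7][S-:5].CO[C:4]1=[CH:6]CCC1=O>>CO[C@@:4]12C(=O)CC[C@@H:6]1[S:5][N:7]=[C:8]2C`: C8-C4 and S5-C6, two new bonds. Nothing comes apart completely here. C4-C6 drops to a single bond and C8-N7 drops to a double bond, and that is all the breaking this step asks for.

Now the partners, one at a time. The nitrile sulfide `C[C:8]#[N+:7][S-:5]` is a chain of three atoms, C8, N7 and S5, with a methyl group on C8, a triple bond between C8 and N7, a formal plus on N7 and a formal minus on S5. The other partner, `CO[C:4]1=[CH:6]CCC1=O`, is a five-membered ring with a ketone and a ring double bond between C4 and C6. C4 carries the methoxy group and is bonded to the ketone carbon. C6 carries one hydrogen and is bonded to a ring methylene.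

The ends of the chain are C8 and S5, the ends of the double bond are C4 and C6, and N7 sits in the middle of the chain with no new partner. The drawn pairing joins C8 to C4 and S5 to C6: the carbon end goes to the methoxy-bearing carbon, the sulfur end to the hydrogen-bearing one.

Reading the product `CO[C@@:4]12C(=O)CC[C@@H:6]1[S:5][N:7]=[C:8]2C`: the new ring has five members, namely C4, C6, S5, N7 and C8. It shares one bond with the old five-membered ring, so the product is a fused bicycle. C4 has four single bonds, to the methoxy oxygen, the ketone carbon, C6 and C8. C6 holds its hydrogen, the ring methylene, C4 and S5. N7 has a double bond to C8 and a single bond to S5, and no formal charge is left anywhere. The ketone, the methoxy group and the methyl group come through as drawn.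

All of this belongs to one step, and what remains is how high its barrier stands.

Each number in a solvent rests on single points at the gas-phase geometries, in electronic energy at B3LYP-D3(BJ)/def2-SVP, and is set against the gas phase; the barrier is counted from the complex of the two partners; up to 0.5 kcal/mol counts as about the same. For this step the calculation arrives at a barrier of 18.3 kcal/mol in the gas phase. In the conductor-like model acetonitrile raises the barrier by 0.7 kcal/mol and toluene raises it by 0.3 kcal/mol: the second counts as about the same as in the gas phase. In SMD acetonitrile raises the barrier by 1.3 kcal/mol and toluene raises it by 1.4 kcal/mol. Between the conductor-like model and SMD the barrier differs most for toluene: by 1.1 kcal/mol, SMD's being the higher. The charges are IAO charges. As drawn, the labelled atoms are C8, N7 and S5 of the chain and C4 and C6 of the ring double bond; at them C8-C4 and S5-C6 form, C8-N7 drops to a double bond and C4-C6 drops to a single bond. Signs aside, the labelled atoms bear about as much charge at the transition state as at the reactant end of the path. In every 100 steps computed alike whose labelled atoms bear about as much charge, signs aside, at the transition state, acetonitrile in the conductor-like model lowers the barrier in 48, raises it in 17 and leaves it about the same in 35: this step belongs to the 17 with the higher barrier; in SMD acetonitrile raises this step's barrier.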